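Notes to self on this one. Start from the drawing: `C=C[CH:2]=[C:3]=O.C[C:6]1=[CH:5]C1>>C=C[C@H:2]1[C:3](=O)[C@H:5]2C[C@@:6]12C`. The left-hand molecule, `C=C[CH:2]=[C:3]=O`, is a ketene carrying a vinyl group. C2 holds that vinyl group and one hydrogen, and it is double-bonded to C3. C3 is double-bonded to the oxygen as well, so it has two double bonds and carries no hydrogen. The other molecule, `C[C:6]1=[CH:5]C1`, is a cyclopropene: a three-membered ring holding one double bond. That double bond joins C5 and C6, and a methylene closes the ring between them. C6 carries the methyl group; C5 carries one hydrogen.

Now the right-hand side, `C=C[C@H:2]1[C:3](=O)[C@H:5]2C[C@@:6]12C`. Walk around it atom by atom. C2 still holds the vinyl group and its hydrogen. C3 is now a ketone carbon. C5 keeps its hydrogen, and C6 keeps its methyl group. C2 is bonded to C3 and to C6, C3 is bonded to C5, and C5 is bonded to C6, so those four carbons make a closed loop. Read as a whole, the product has a four-membered ring with a ketone in it, fused to a three-membered ring. The drawing also gives definite configurations at C2, C5 and C6.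

So what has to change? C2-C6 forms: the vinyl-bearing carbon of the ketene joins the methyl-bearing carbon of the cyclopropene. C3-C5 forms: the ketene's carbonyl carbon joins the carbon with the hydrogen. C2-C3 drops to a single bond. C5-C6 drops to a single bond too, and it stays as the bond shared by the two rings. That makes two new bonds, both running between the two molecules. The carbon-oxygen double bond, the vinyl double bond and the methylene of the cyclopropene stay as they are drawn.

Each number in a solvent rests on single points at the gas-phase geometries, in electronic energy at B3LYP-D3(BJ)/def2-SVP, and is set against the gas phase; the barrier is counted from the complex of the two partners; up to 0.5 kcal/mol counts as about the same. The calculation finds a barrier of 11.8 kcal/mol in the gas phase. In acetonitrile the conductor-like model lowers the barrier by 3.8 kcal/mol and SMD lowers it by 4.0 kcal/mol. In toluene the conductor-like model lowers the barrier by 1.9 kcal/mol and SMD lowers it by 2.0 kcal/mol. In the conductor-like model the barrier comes out 1.9 kcal/mol lower in acetonitrile than in toluene. Charges are IAO charges. The labelled atoms are C2 and C3 of the ketene and C5 and C6 of the cyclopropene; C2-C6 and C3-C5 form between them, and C2-C3 and C5-C6 each drop to a single bond. Signs aside, the labelled atoms bear about as much charge at the transition state as at the reactant end of the path: within 0.10 e. In every 100 of the 8,461 steps computed alike whose labelled atoms bear about as much charge, signs aside, at the transition state, within 0.10 e, acetonitrile in the conductor-like model lowers the barrier in 54, raises it in 13 and leaves it about the same in 33: this step belongs to the 54 with the lower barrier; in SMD acetonitrile lowers this step's barrier.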